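The forecaster thought first of a hydroxyl group stepping from one ring carbon to the next. The reactant is `[OH:6][c:5]1[cH:8][n:1][nH:9]c1`, a five-membered ring that holds two adjacent nitrogen atoms, with the hydroxyl oxygen O6 on C5. In the labelled reaction `c1[c:5]([OH:6])[cH:8][n:1][nH:9]1>>C1=[C+:5][C@@H:8]([OH:6])[N-:1][NH:9]1` the bond O6-C8 forms and the bond O6-C5 breaks. As drawn, the product `[OH:6][C@@H:8]1[C+:5]=C[NH:9][N-:1]1` carries a positive formal charge on C5 and a negative one on N1, and C8 now holds four single bonds.

How costly should such a destination be? The forecaster reasoned that the ring would give up its cyclic stabilization in the product. It reasoned further that a pair of opposite charges would arise inside a small ring with no surroundings to soften them. The product was expected to be a poor resting place, and the forecaster concluded that the climb toward it would have to be paid for in the barrier it guessed.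

What should the transition state look like? The forecaster pictured O6 bridging C5 and C8, bonded in part to both carbons, so that the three atoms would make a small ring. It reasoned that both partial bonds to oxygen would be stretched into about the same range, since the two carbons stand close together. The forecaster argued that an energetically costly step should have a transition state like its product. The breaking bond was therefore expected to be the longer of the two, and the transition state was expected to be late.

Now the geometry. The reacting atoms do form a ring of three atoms at the saddle point, and the path runs in one stage. The calculation gives an O6-C5 distance of 1.36 Å at the reactant end of the path for the bond that is to be given up. At the saddle point it finds lengths of 1.64 Å for O6-C8 and 1.76 Å for O6-C5 at the transition state. The stationary point has a single imaginary frequency of 526i cm-1, and in that motion O6-C8 makes up 68% of the stretching of the two forming and breaking bonds in the imaginary mode.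

How far have the bonds changed there? A word on the measures is needed: the charges are IAO charges and the bond orders are of Wiberg's kind, in the IAO basis, at B3LYP-D3(BJ)/def2-SVP. The calculation gives an O6-C8 bond order of 0.63 at the transition state and an O6-C5 bond order of 0.58. Counted as progress, on average the two forming and breaking bonds stand at 54% of their change in bond order.

Where does the charge go? On the carbon that oxygen leaves, the calculation gives 0.13 e on C5 at the reactant end of the path and then -0.29 e on C5 at the transition state. On the carbon that receives it, the values are -0.13 e on C8 at the reactant end of the path and 0.14 e on C8 at the transition state.

How high is the climb? The convention comes before the number: energies are given in electronic energy at ωB97M-V/def2-TZVP//B3LYP-D3(BJ)/def2-SVP in the gas phase, unless something else is named, and a barrier is counted from the minimum at the reactant end of the path. The calculation gives a 109.8 kcal/mol barrier in electronic energy above the minimum at the reactant end of the path at ωB97M-V/def2-TZVP//B3LYP-D3(BJ)/def2-SVP in the gas phase. For the step from end to end it gives a reaction energy of 81.3 kcal/mol in electronic energy between the minima at the two ends of the path at ωB97M-V/def2-TZVP//B3LYP-D3(BJ)/def2-SVP in the gas phase.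

The guesses can now be taken one at a time. On the height: the blind forecast of 78.0 kcal/mol for the barrier in electronic energy above the minimum at the reactant end of the path at ωB97M-V/def2-TZVP//B3LYP-D3(BJ)/def2-SVP in the gas phase came out 31.8 kcal/mol too low. On the new bond to oxygen: the blind forecast of 1.72 Å for O6-C8 at the transition state came out 0.08 Å too long, which counts as a hit. On the old bond to oxygen: the forecast of 1.98 Å for O6-C5 came out 0.22 Å too long. On the place of the saddle point along the path: the blind forecast that the transition state would be late does not hold: the transition state is central.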